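The forecaster could see two drawn structures and a list of the bonds that change, and nothing else. The starting material is `CCC(=O)C#N`, with labels `CC[C:2](=O)[C:6]#[N:3]`: an ethyl group on a carbonyl carbon, C2, which also carries a cyano group through its carbon C6. The product is `[C-]#[N+]C(=O)CC`, with labels `CC[C:2](=O)[N+:3]#[C-:6]`: the same propanoyl fragment, now attached through nitrogen N3, with a formal positive charge on N3 and a formal negative charge on C6. C2-N3 forms. C2-C6 breaks. The three reacting atoms make a three-membered ring on the way. What the forecaster could not see was any energy, any distance or any charge from the calculation.

From the structures alone, the forecaster pictured C2 hovering over the cyano group and holding on to both of its ends. The forecaster reasoned that the product would be the less stable isomer, so the saddle point should lie toward the product side. It reasoned that the carbonyl oxygen could support positive character at C2, and that the migrating fragment would look like an acyl cation held over a cyanide anion. The forecaster expected this ionic character to stretch both partial bonds. It expected the same character to bring the barrier down somewhat, but it thought that the loss of the carbon-carbon sigma bond would still keep the climb steep. On the geometry, the forecaster guessed that the forming bond to nitrogen would be the tighter of the two contacts, with the breaking bond to carbon stretched further.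

Now to what the calculation finds, geometry ahead of energy. In the starting material the calculation gives C2-C6 at 1.49 Å at the reactant end of the path. The saddle point shows lengths of 1.92 Å for C2-N3 and 1.91 Å for C2-C6 at the transition state. Once the shift is complete, the calculation puts C2-N3 at 1.42 Å at the product end of the path. The saddle point carries a single imaginary frequency of 474i cm-1, and the motion in it is shared between the two contacts: C2-C6 makes up 54% of the stretching of the two forming and breaking bonds in the imaginary mode, and C2-N3 makes up 46% of the stretching of the two forming and breaking bonds in the imaginary mode.

How much bonding is left in this triangle? A word on definitions comes here: bond orders are Wiberg bond orders in the IAO basis and charges are IAO charges, at B3LYP-D3(BJ)/def2-SVP. The calculation gives a bond order of 0.40 for C2-C6 at the transition state and a bond order of 0.34 for C2-N3. The cyano unit itself shows a bond order of 2.52 for C6-N3. As a measure of how far things have gone, the two forming and breaking bonds have made 47% of their change in bond order on average. As for the course of the change, along the path the bonds change in one stage.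

The acyl cation picture can be held against the charges. The starting material has C2 with a charge of 0.36 e at the reactant end of the path, C6 with a charge of 0.08 e and N3 with a charge of -0.17 e. The saddle point has C2 with a charge of 0.48 e at the transition state, C6 with a charge of -0.11 e and N3 with a charge of -0.25 e.

That leaves the energies, and their convention is this: energies are given in electronic energy at ωB97M-V/def2-TZVP//B3LYP-D3(BJ)/def2-SVP in the gas phase, unless something else is named, and a barrier is counted from the minimum at the reactant end of the path. For the climb to the triangle, the same saddle point gives a barrier in electronic energy above the minimum at the reactant end of the path in the gas phase of 44.4 kcal/mol at B3LYP-D3(BJ)/def2-SVP, 39.8 kcal/mol at M06-2X/def2-TZVP and 39.3 kcal/mol at ωB97M-V/def2-TZVP. For the step as a whole the calculation gives a reaction energy of 10.6 kcal/mol in electronic energy between the minima at the two ends of the path at ωB97M-V/def2-TZVP//B3LYP-D3(BJ)/def2-SVP in the gas phase.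

The guesses can now be taken one at a time. On the bond to nitrogen: the blind forecast of 1.85 Å for C2-N3 at the transition state came out 0.07 Å too short, which counts as a hit. On the bond to carbon: the forecast of 2.00 Å for C2-C6 came out 0.09 Å too long, which counts as a hit. On where the saddle point lies along the path: the blind forecast that the transition state would be late does not hold: the transition state is central. On the height of the climb: the blind forecast of 52.0 kcal/mol for the barrier in electronic energy above the minimum at the reactant end of the path at ωB97M-V/def2-TZVP//B3LYP-D3(BJ)/def2-SVP in the gas phase came out 12.7 kcal/mol too high.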